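Take a look at the step as drawn: `C[C:6]1=[C:1](C#N)[C@H:2]2[C:4](C#N)=[CH:5][C@@H:7]1[CH2:11][CH2:8]2>>C[c:6]1[cH:7][cH:5][c:4](C#N)[cH:2][c:1]1C#N.[CH2:8]=[CH2:11]`. As drawn, from left to right, this step is a retro-Diels-Alder loss of an alkene from a bicyclooctadiene to an arene. What sits at the reacting atoms? C2 and C7 are the two bridgehead carbons, each with one hydrogen, and you can see that C8 and C11 are the methylene carbons of the two-carbon bridge between them. C2 stands between C1 and C4, and each of these bears a cyano group. C7 stands between C6, which bears a methyl group, and C5, which bears a hydrogen. Which bonds break? There are two, C7-C11 and C2-C8, and they are the bonds that tie the bridge to the ring. What becomes of the bridge? C8-C11 rises to a double bond, and the two methylene carbons leave as ethene. And what becomes of the ring? In the six-membered ring, C7-C5, C7-C6, C4-C2 and C2-C1 gain double-bond character, while C1-C6 and C4-C5, drawn double in the reactant, become ring bonds of the arene. Every structure stays as optimised in the gas phase; a solvent model changes the energy alone; the zero of every barrier is the reactant at its lowest located minimum; one level serves throughout, B3LYP-D3(BJ)/def2-SVP, and the energies are electronic. For this step the calculation gives a barrier of 31.5 kcal/mol in the gas phase and of 31.4 kcal/mol in a conductor-like polarizable continuum model of toluene: a change of -0.1 kcal/mol. Among the steps counted for the class, 158 in all, a median shift of -0.4 kcal/mol is found, and a span of -0.6 kcal/mol to -0.1 kcal/mol for eight of ten; this step is one of the counted; it lies at the upper edge of that span. Should a further step of the class come up, the barrier in the gas phase less 0.4 kcal/mol serves as the estimate of the one in the conductor-like model of toluene, plus or minus 0.3 kcal/mol, the farthest that the span runs from its median; no error of a continuum model is in that margin, only the spread of the shift; the margin of this class is larger than half of its median shift (0.3 kcal/mol against 0.4 kcal/mol): in eight of ten counted steps the barrier shifts the same way, by -0.6 kcal/mol at one end and -0.1 kcal/mol at the other. For the step at hand, 31.5 kcal/mol less 0.4 kcal/mol gives 31.1 kcal/mol, while the conductor-like model of toluene gives 31.4 kcal/mol, a distance of 0.3 kcal/mol, inside the margin; without the 0.4 kcal/mol of the rule the gap is 0.1 kcal/mol, the smaller of the two: here the 0.4 kcal/mol takes the estimate further off.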